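Let us put the step on the board: `CC(C)/[CH:2]=[S+:7]/[O-:4].C[C:6](C)=[CH:3]C(F)F>>CC(C)[C@H:2]1[S:7][O:4][C@H:3](C(F)F)[C:6]1(C)C`. In `CC(C)/[CH:2]=[S+:7]/[O-:4]`, C2 carries an isopropyl group and one hydrogen and is double-bonded to S7, which bears O4; as drawn, S7 is positive and O4 negative. In `C[C:6](C)=[CH:3]C(F)F`, C6 carries two methyl groups and is double-bonded to C3, which carries one hydrogen and the difluoromethyl group. So the gem-dimethyl carbon is what faces the carbon with the isopropyl group. C2-C6 forms and O4-C3 forms, and we close a ring of five atoms through S7. C2-S7 drops to a single bond, and C6-C3 drops to a single bond.

As drawn, from left to right, this step is a 1,3-dipolar cycloaddition of a sulfine (a thiocarbonyl oxide) to an alkene.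

Before any number, let us retell a forecast made from the structures alone. The forecaster reasoned that the isopropyl group on C2 would have to approach C6 at a cost in the transition state. It reasoned that the difluoromethyl group would tend to lower the barrier for attack by O4. The forecaster judged that the barrier would lie somewhat above that of a simple terminal alkene. For the overall energy, the forecaster reasoned that trading two pi bonds for two new single bonds would be strongly favorable. It expected penalties as well: the sulfine would lose its delocalization, and the ring would contain a weak sulfur-oxygen bond. The forecaster also expected a cost from the new carbon-carbon bond between a quaternary carbon and a secondary one. It concluded that the step would be clearly favorable but not extreme.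

Now we need a convention for our numbers: barriers are counted from the separated molecules; unless something else is named they are given in electronic energy, in the gas phase, at ωB97M-V/def2-TZVP//B3LYP-D3(BJ)/def2-SVP. For this saddle point the calculation finds a barrier of 21.3 kcal/mol in electronic energy above the separated molecules at ωB97M-V/def2-TZVP//B3LYP-D3(BJ)/def2-SVP in the gas phase. The blind forecast of 22.0 kcal/mol for the barrier in electronic energy above the separated molecules at ωB97M-V/def2-TZVP//B3LYP-D3(BJ)/def2-SVP in the gas phase came out 0.7 kcal/mol too high, which counts as a hit.

Let us move the zero to the complex of the two partners, and the climb comes out as a barrier of 26.9 kcal/mol in electronic energy above the complex of the two partners at ωB97M-V/def2-TZVP//B3LYP-D3(BJ)/def2-SVP in the gas phase. Counted from the complex of the two partners the barrier in electronic energy at B3LYP-D3(BJ)/def2-SVP in the gas phase is 9.8 kcal/mol higher than counted from the separated molecules. Keep basis-set superposition in mind: with a double-zeta basis, partners that sit close use each other's basis functions, so the complex and the saddle point both come out a few kcal/mol too low relative to the separated molecules.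

Now we hold the structures still and change the method: keeping the structures of the saddle point and of the minima on both sides as B3LYP-D3(BJ)/def2-SVP gave them, the barrier in electronic energy above the separated molecules in the gas phase is 8.4 kcal/mol at B3LYP-D3(BJ)/def2-SVP, 19.7 kcal/mol at B3LYP-D3(BJ)/def2-TZVP, 18.7 kcal/mol at PBE0-D3(BJ)/def2-TZVP and 21.3 kcal/mol at ωB97M-V/def2-TZVP. We can also write each shift on the board, and here is the one for the basis: in electronic energy in the gas phase, the change from B3LYP-D3(BJ)/def2-SVP to B3LYP-D3(BJ)/def2-TZVP//B3LYP-D3(BJ)/def2-SVP raises the barrier, counted from the separated molecules, by 11.3 kcal/mol. Next, in electronic energy in the gas phase, the change from B3LYP-D3(BJ)/def2-SVP to PBE0-D3(BJ)/def2-TZVP//B3LYP-D3(BJ)/def2-SVP raises the barrier, counted from the separated molecules, by 10.3 kcal/mol.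

Where does the step lead? We get a reaction energy of -32.2 kcal/mol in electronic energy between the separate, relaxed molecules of the two sides at ωB97M-V/def2-TZVP//B3LYP-D3(BJ)/def2-SVP in the gas phase. The blind forecast of -21.0 kcal/mol for the reaction energy in electronic energy between the separate, relaxed molecules of the two sides at ωB97M-V/def2-TZVP//B3LYP-D3(BJ)/def2-SVP in the gas phase came out 11.2 kcal/mol too high. The path has a reaction energy of -25.0 kcal/mol in electronic energy between the minima at the two ends of the path at ωB97M-V/def2-TZVP//B3LYP-D3(BJ)/def2-SVP in the gas phase. We also note a reaction energy of -30.7 kcal/mol in electronic energy between the minima at the two ends of the path at B3LYP-D3(BJ)/def2-SVP in the gas phase.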